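`Fc1ccc([C:4]#[N+:5][O-:3])cc1.FC(F)(F)[C:9]#[CH:1]>>Fc1ccc(-[c:4]2[n:5][o:3][cH:1][c:9]2C(F)(F)F)cc1`

`Fc1ccc([C:4]#[N+:5][O-:3])cc1.OC[C:9]#[CH:1]>>OC[c:9]1[c:4](-c2ccc(F)cc2)[n:5][o:3][cH:1]1`

Read from left to right, both reactions drawn here are of one class: each is a 1,3-dipolar cycloaddition of a nitrile oxide to an alkyne.

The nitrile oxide stays the same in the trifluoromethyl member and the hydroxymethyl member: a para-fluorophenyl ring stands on C4, C4 is triple-bonded to N5, and N5 carries O3. N5 bears the formal positive charge and O3 the formal negative one. The partner in each reaction is a terminal alkyne with the triple bond C9-C1, where C1 carries a hydrogen and C9 carries a group.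

The same two bonds form in both reactions: C4-C9 and O3-C1. As drawn, nothing breaks. The triple bonds C4-N5 and C9-C1 become bonds of the new ring.

One group changes from member to member, and it stands directly on C9, an atom of the new bond C4-C9. In the trifluoromethyl member it is a carbon with three fluorines; in the hydroxymethyl member it is a methylene carrying a hydroxyl.

Each product is a five-membered isoxazole ring that runs C4, N5, O3, C1, C9. The para-fluorophenyl ring stands on C4, the hydrogen on C1 and the group on C9, so the group and the aryl ring are on neighbouring ring carbons. The trifluoromethyl member gives the isoxazole with a trifluoromethyl group on C9, and the hydroxymethyl member gives the isoxazole with a primary alcohol side chain on C9.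

A barrier means, for both members, the height above the separated molecules; each structure is the one optimised at B3LYP-D3(BJ)/def2-SVP, whatever the level of its energy; at 1.0 kcal/mol or less a gap counts as too close to call; electronic energy and the gas phase apply to every barrier here.

At M06-2X/def2-TZVP the barrier is 14.0 kcal/mol for the trifluoromethyl member and 17.7 kcal/mol for the hydroxymethyl member, a gap of 3.7 kcal/mol with the trifluoromethyl member as the lower.

The trifluoromethyl member comes to a barrier of 10.5 kcal/mol at ωB97M-V/def2-TZVP, the hydroxymethyl member to one of 14.3 kcal/mol, a gap of 3.8 kcal/mol with the trifluoromethyl member as the lower.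

The trifluoromethyl member's barrier moves by -3.5 kcal/mol from M06-2X/def2-TZVP to ωB97M-V/def2-TZVP, the hydroxymethyl member's by -3.4 kcal/mol; the gap between the two, counted as the hydroxymethyl member's barrier less the trifluoromethyl member's, changes from +3.7 kcal/mol to +3.8 kcal/mol, by 0.1 kcal/mol.

For the 182 pairs counted in this class, which 139 reactions make up, a gap moves by 0.2 kcal/mol in the median where a barrier moves by 3.1 kcal/mol (sizes alone), and by 0.5 kcal/mol or less in eight pairs of ten; where the gap is called at M06-2X/def2-TZVP, in 95 pairs, the order holds at ωB97M-V/def2-TZVP in 88, turns in none and is too close to call in 7; this pair is one of those counted.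

Should a further pair of this class come up, the gap at ωB97M-V/def2-TZVP is estimated as the gap at M06-2X/def2-TZVP, plus or minus 0.5 kcal/mol in eight cases of ten; a barrier by itself moves by 3.1 kcal/mol in the median, at least twice as far as a gap (0.2 kcal/mol); these numbers leave aside how near either level comes to the truth.

Here the gap moves by 0.1 kcal/mol, which is within the allowance of 0.5 kcal/mol; and the order stands: the lower barrier is the trifluoromethyl member's at M06-2X/def2-TZVP and at ωB97M-V/def2-TZVP.

How often such an estimate holds was counted on some computed cases of the class; for further cases it may hold less often.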